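`Clc1cccc([N:7]=[N+:6]=[N-:9])c1.C=CC(=O)[CH:5]=[CH2:1]`

I begin with the ring in which the bonds change. At the saddle point it holds five atoms: N7, N6 and N9 of the azide, C5 and C1 of the other molecule. The step as drawn is `Clc1cccc([N:7]=[N+:6]=[N-:9])c1.C=CC(=O)[CH:5]=[CH2:1]>>C=CC(=O)[C@@H:5]1[N:7](c2cccc(Cl)c2)[N:6]=[N:9][CH2:1]1`. The step drawn here, read from left to right, is a 1,3-dipolar cycloaddition of an azide to an alkene.

Now I read the structures. N7 carries a benzene ring with chlorine in the meta position. N6 bears the formal positive charge and N9 the formal negative charge. C5 carries the carbonyl group, and on the far side of that carbonyl stands a second carbon-carbon double bond, which the drawing leaves untouched. Two bonds form: N7-C5 and N9-C1. C5-C1 drops to a single bond. N7-N6 drops to a single bond. The product has a ring of five atoms, C5, N7, N6, N9 and C1, with no formal charges left, and C5 is now a stereocentre. The saddle point is s-cis: the oxygen of the carbonyl group on C5 stands on the same side of its bond to C5 as the double bond C5-C1.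

Now I fix the geometry. The saddle point and the minima on both sides were optimised at B3LYP-D3(BJ)/def2-SVP. Every other level here is a single point on those structures. So the open questions are plain. How high is the barrier at the geometry's own level? What is the reaction energy? What does each other level give for this same saddle point?

Unless something else is named, an energy here is an electronic energy at B3LYP-D3(BJ)/def2-SVP in the gas phase and a barrier is counted from the separated molecules. The calculation gives a barrier that comes to 9.3 kcal/mol above the separated molecules, in electronic energy at B3LYP-D3(BJ)/def2-SVP in the gas phase. For the step as a whole I write down a -27.7 kcal/mol reaction energy between the separate, relaxed molecules of the two sides, in electronic energy at B3LYP-D3(BJ)/def2-SVP in the gas phase.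

I take one change at a time. I keep the basis set and change the functional. Here I get a barrier that comes to 20.3 kcal/mol above the separated molecules, in electronic energy at B3LYP/def2-SVP//B3LYP-D3(BJ)/def2-SVP in the gas phase. The whole step carries a -19.0 kcal/mol reaction energy between the separate, relaxed molecules of the two sides, in electronic energy at B3LYP/def2-SVP//B3LYP-D3(BJ)/def2-SVP in the gas phase. Set against B3LYP-D3(BJ)/def2-SVP, B3LYP/def2-SVP//B3LYP-D3(BJ)/def2-SVP raises the barrier, counted from the separated molecules, by 11.0 kcal/mol; both barriers are in electronic energy in the gas phase.

Next I keep the functional of the geometry's level and change the basis set. What stands there? I find a barrier that comes to 13.1 kcal/mol above the separated molecules, in electronic energy at B3LYP-D3(BJ)/def2-TZVP//B3LYP-D3(BJ)/def2-SVP in the gas phase. The whole step carries a -21.5 kcal/mol reaction energy between the separate, relaxed molecules of the two sides, in electronic energy at B3LYP-D3(BJ)/def2-TZVP//B3LYP-D3(BJ)/def2-SVP in the gas phase. Set against B3LYP-D3(BJ)/def2-SVP, B3LYP-D3(BJ)/def2-TZVP//B3LYP-D3(BJ)/def2-SVP raises the barrier, counted from the separated molecules, by 3.8 kcal/mol; both barriers are in electronic energy in the gas phase.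

Three further levels remain, and I take them one by one. The first has a barrier that comes to 14.0 kcal/mol above the separated molecules, in electronic energy at M06-2X/6-311+G(d,p)//B3LYP-D3(BJ)/def2-SVP in the gas phase, and I note a -31.3 kcal/mol reaction energy between the separate, relaxed molecules of the two sides, in electronic energy at M06-2X/6-311+G(d,p)//B3LYP-D3(BJ)/def2-SVP in the gas phase. Set against B3LYP-D3(BJ)/def2-SVP, M06-2X/6-311+G(d,p)//B3LYP-D3(BJ)/def2-SVP raises the barrier, counted from the separated molecules, by 4.7 kcal/mol; both barriers are in electronic energy in the gas phase.

For the next I write down a barrier that comes to 15.5 kcal/mol above the separated molecules, in electronic energy at ωB97M-V/def2-TZVP//B3LYP-D3(BJ)/def2-SVP in the gas phase, and beside it a -30.5 kcal/mol reaction energy between the separate, relaxed molecules of the two sides, in electronic energy at ωB97M-V/def2-TZVP//B3LYP-D3(BJ)/def2-SVP in the gas phase. Set against B3LYP-D3(BJ)/def2-SVP, ωB97M-V/def2-TZVP//B3LYP-D3(BJ)/def2-SVP raises the barrier, counted from the separated molecules, by 6.2 kcal/mol; both barriers are in electronic energy in the gas phase.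

For the last one I have a barrier that comes to 17.7 kcal/mol above the separated molecules, in electronic energy at ωB97X-D/def2-TZVP//B3LYP-D3(BJ)/def2-SVP in the gas phase, and beside it a -28.3 kcal/mol reaction energy between the separate, relaxed molecules of the two sides, in electronic energy at ωB97X-D/def2-TZVP//B3LYP-D3(BJ)/def2-SVP in the gas phase. Set against B3LYP-D3(BJ)/def2-SVP, ωB97X-D/def2-TZVP//B3LYP-D3(BJ)/def2-SVP raises the barrier, counted from the separated molecules, by 8.4 kcal/mol; both barriers are in electronic energy in the gas phase.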